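I have one sulfine and one alkene here, and I count four ways to join them: how do I work through them from the drawings?

Which of those four transition states comes with the smallest barrier? Let us build up to that slowly, and begin with the atoms themselves. The sulfine is `CC(C)/[CH:5]=[S+:3]/[O-:4]`: C5 bears the isopropyl group and is double-bonded to S3, and S3 carries O4, with a positive charge on S3 and a negative charge on O4. The alkene is `C/[CH:1]=[CH:9]/c1ccco1`: C1 bears the methyl group, C9 bears the furan ring, and these two carbons share the double bond. One of the four reactions, as drawn, is `CC(C)/[CH:5]=[S+:3]/[O-:4].C/[CH:1]=[CH:9]/c1ccco1>>CC(C)[C@@H:5]1[S:3][O:4][C@@H:9](c2ccco2)[C@@H:1]1C`.

Read that drawing slowly. C5 and O4 are the two ends of the sulfine, each end bonds to an alkene carbon, and a ring of five atoms closes from C5, S3, O4 and the two alkene carbons. C5-S3 drops to a single bond, and C1-C9 drops to a single bond, on all four paths.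

Now the fork. In one orientation C5-C1 forms and O4-C9 forms, and the methyl-bearing carbon ends up bonded to carbon. In the other orientation C5-C9 forms and O4-C1 forms, and the methyl-bearing carbon ends up bonded to oxygen. Each orientation has an endo path and an exo path, with the methyl group as the reference. That gives four paths from the same two molecules. Two things are open: how long are the forming bonds at each transition state, and how high is each barrier?

One convention for what comes next: by bond order is meant the Wiberg bond order in the IAO basis, at B3LYP-D3(BJ)/def2-SVP.

We begin with the orientation that bonds C1 to C5. The endo methyl-bearing carbon at carbon path: this sulfine has two forms, and this step starts from the one with the larger group on carbon across from the oxygen; its barrier and reaction energy count from that form alone. The saddle point shows 2.10 Å for C5-C1 and 2.40 Å for O4-C9 at the transition state of the endo methyl-bearing carbon at carbon path. As for progress, on average the two forming bonds stand at 35% of their change in bond order. This path closes to `CC(C)[C@@H]1SO[C@@H](c2ccco2)[C@@H]1C`, a ring in which the furan ring stands on the carbon bonded to oxygen.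

The same orientation has a second path. The exo methyl-bearing carbon at carbon path: this sulfine has two forms, and this step starts from the one with the larger group on carbon across from the oxygen; its barrier and reaction energy count from that form alone. Here the optimised structure has 2.07 Å for C5-C1 and 2.74 Å for O4-C9 at the transition state of the exo methyl-bearing carbon at carbon path. Looking at progress again, on average the two forming bonds stand at 30% of their change in bond order. Its product is `CC(C)[C@@H]1SO[C@H](c2ccco2)[C@H]1C`, with the same connections as the previous ring and a different arrangement at its new stereocentres.

Now the other orientation, where C1 bonds to O4. The exo methyl-bearing carbon at oxygen path: this sulfine has two forms, and this step starts from the one with the larger group on carbon across from the oxygen; its barrier and reaction energy count from that form alone. Its saddle point shows 2.29 Å for C5-C9 and 2.03 Å for O4-C1 at the transition state of the exo methyl-bearing carbon at oxygen path. For progress, on average the two forming bonds stand at 37% of their change in bond order. This path closes to `CC(C)[C@@H]1SO[C@@H](C)[C@@H]1c1ccco1`, and now the methyl group stands on the carbon bonded to oxygen.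

One path remains. The endo methyl-bearing carbon at oxygen path: this sulfine has two forms, and this step starts from the one with the larger group on carbon across from the oxygen; its barrier and reaction energy count from that form alone. The saddle point here shows 2.29 Å for C5-C9 and 2.08 Å for O4-C1 at the transition state of the endo methyl-bearing carbon at oxygen path. On progress, on average the two forming bonds stand at 36% of their change in bond order. The ring it closes to is `CC(C)[C@@H]1SO[C@H](C)[C@H]1c1ccco1`.

With all four geometries in view, how high is each barrier? One convention for the energies: unless something else is named, an energy here is an electronic energy at ωB97M-V/def2-TZVP on geometries from B3LYP-D3(BJ)/def2-SVP in the gas phase, and a barrier is counted from the separated molecules. Set side by side, the calculation gives this order: in rising order of the barrier in electronic energy above the separated molecules at ωB97M-V/def2-TZVP//B3LYP-D3(BJ)/def2-SVP in the gas phase: the exo methyl-bearing carbon at carbon path, 15.0 kcal/mol; the exo methyl-bearing carbon at oxygen path, 16.3 kcal/mol; the endo methyl-bearing carbon at carbon path, 18.4 kcal/mol, and the endo methyl-bearing carbon at oxygen path, 18.8 kcal/mol, about the same. The exo methyl-bearing carbon at carbon path is favoured over the exo methyl-bearing carbon at oxygen path, of the paths computed, and the barrier in electronic energy above the separated molecules at ωB97M-V/def2-TZVP//B3LYP-D3(BJ)/def2-SVP in the gas phase of the exo methyl-bearing carbon at oxygen path lies 1.3 kcal/mol above that of the exo methyl-bearing carbon at carbon path. Across the whole set of paths, the calculation comes to a range of 3.8 kcal/mol between the lowest and the highest value of the barrier in electronic energy above the separated molecules at ωB97M-V/def2-TZVP//B3LYP-D3(BJ)/def2-SVP in the gas phase in the series.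

How do the four transition states differ in the way their two new bonds form? A single measure of evenness sets them side by side: in rising order of the synchronicity at the transition state: the exo methyl-bearing carbon at carbon path, 0.42; the endo methyl-bearing carbon at carbon path, 0.66; the exo methyl-bearing carbon at oxygen path, 0.93, and the endo methyl-bearing carbon at oxygen path, 0.97, about the same. Which bond has come further in the orientation that bonds C1 to C5? For the exo path, C5-C1 is further along than O4-C9 at the transition state of the exo methyl-bearing carbon at carbon path. For its endo partner, C5-C1 is further along than O4-C9 at the transition state of the endo methyl-bearing carbon at carbon path. And in the orientation that bonds C1 to O4? On the exo side, at the transition state of the exo methyl-bearing carbon at oxygen path, O4-C1 and C5-C9 are about equally far along. On the endo side, at the transition state of the endo methyl-bearing carbon at oxygen path, O4-C1 and C5-C9 are about equally far along.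

Where do these saddle points stand between the starting molecules and the rings? The transition state is early in all four paths. That leaves the four rings themselves, and how far each lies from the starting molecules: in rising order of the reaction energy in electronic energy between the separate, relaxed molecules of the two sides at ωB97M-V/def2-TZVP//B3LYP-D3(BJ)/def2-SVP in the gas phase: the endo methyl-bearing carbon at oxygen path, -35.6 kcal/mol; the exo methyl-bearing carbon at oxygen path, -32.6 kcal/mol, and the exo methyl-bearing carbon at carbon path, -32.5 kcal/mol, and the endo methyl-bearing carbon at carbon path, -32.0 kcal/mol, about the same.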